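On the ketene `O=[C:4]=[CH:6]Cl`, C6 carries a chlorine and a hydrogen and is doubly bonded to C4, which is also doubly bonded to an oxygen. On the aldehyde `[O:8]=[CH:1]c1ccccc1Cl`, C1 carries a hydrogen, is doubly bonded to O8 and stands on a benzene ring that has a chlorine at the ortho position.

Which bonds must change? In labelled form the reaction is `O=[C:4]=[CH:6]Cl.Clc1ccccc1[CH:1]=[O:8]>>O=[C:4]1[C@@H:6](Cl)[C@@H:1](c2ccccc2Cl)[O:8]1`. C6-C1 forms and C4-O8 forms, while C6-C4 and C1-O8 each drop to a single bond. The product is a lactone with a four-membered ring.

Where do the two paths part? Both make the same bonds. They differ in the configuration at C6 and go by the names of their products, the cis lactone `O=C1O[C@H](c2ccccc2Cl)[C@@H]1Cl` and the trans lactone `O=C1O[C@H](c2ccccc2Cl)[C@H]1Cl`.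

Which of the two should have the lower barrier? The forecaster reasoned that the relative orientation of the aryl ring and the ketene chlorine would be decided as C6-C1 begins to form. The cis arrangement should bring the ortho chlorine close to the chlorine on C6 and force the aryl ring to twist. That arrangement might also offer some attraction between the aryl ring and the ketene framework. The trans arrangement should keep the two chlorines apart and turn the hydrogen on C6 toward the aryl group. The forecaster judged that repulsion between the halogens would outweigh that attraction. The forecaster expected that the trans lactone path would have the lower barrier, and it guessed a size for the gap.

The level is ωB97M-V/def2-TZVP//B3LYP-D3(BJ)/def2-SVP in the gas phase and the energies are given in electronic energy, unless something else is named; a barrier is counted from the separated molecules. On the order of the two paths, the blind forecast that the trans lactone path would have the lower barrier holds: the barrier in electronic energy above the separated molecules at ωB97M-V/def2-TZVP//B3LYP-D3(BJ)/def2-SVP in the gas phase on the trans lactone path, 15.1 kcal/mol, is lower than that on the cis lactone path, 17.0 kcal/mol. The blind forecast of 1.5 kcal/mol for the gap by which the trans lactone path would lie below the other, both barriers taken in electronic energy above the separated molecules at ωB97M-V/def2-TZVP//B3LYP-D3(BJ)/def2-SVP in the gas phase, came out 0.4 kcal/mol too small, which counts as a hit.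

By how much do the two barriers differ? The barrier in electronic energy above the separated molecules at ωB97M-V/def2-TZVP//B3LYP-D3(BJ)/def2-SVP in the gas phase of the cis lactone path lies 1.9 kcal/mol above that of the trans lactone path, and the trans lactone path is favoured over the cis lactone path, of the paths computed. One more pair of barriers belongs here: the barrier in electronic energy above the separated molecules at B3LYP-D3(BJ)/def2-SVP in the gas phase on the trans lactone path, 8.5 kcal/mol, is lower than that on the cis lactone path, 11.3 kcal/mol.

What of the products at the end of each path? The reaction energy in electronic energy between the separate, relaxed molecules of the two sides at ωB97M-V/def2-TZVP//B3LYP-D3(BJ)/def2-SVP in the gas phase on the trans lactone path, -37.1 kcal/mol, and that on the cis lactone path, -37.3 kcal/mol, are about the same.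

How do the two transition states look? Bond orders are Wiberg bond orders in the IAO basis and charges are IAO charges, at B3LYP-D3(BJ)/def2-SVP. The transition state is early in both paths, and the two paths are about the same in the mean share of their change in bond order that the two forming bonds have made and the charge on C4, all at the transition state.

Which of the two forming bonds has come further on each path? At the transition state of the trans lactone path, C4-O8 is further along than C6-C1, and at the transition state of the cis lactone path, C4-O8 is further along than C6-C1.

How evenly do the two forming bonds advance? The synchronicity at the transition state of the trans lactone path, 0.54, is smaller than that at the transition state of the cis lactone path, 0.62.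

Where do the charges differ? The ketene end shows a charge of -0.34 e on C6 at the transition state of the trans lactone path and a charge of -0.32 e on C6 at the transition state of the cis lactone path. For the aldehyde carbon, the charge on C1 at the transition state of the trans lactone path, 0.18 e, is more negative than that at the transition state of the cis lactone path, 0.21 e. At the aldehyde oxygen, the charge on O8 at the transition state of the trans lactone path, -0.31 e, is more positive than that at the transition state of the cis lactone path, -0.38 e.

Does the charge on O8 at the transition state go along with the barrier here?

In this pair the lower barrier in electronic energy above the separated molecules at ωB97M-V/def2-TZVP//B3LYP-D3(BJ)/def2-SVP in the gas phase goes with the less negative charge on O8 at the transition state.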